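`CO[c:6]1c(=O)o[cH:5][cH:2][cH:8]1.CS[C:9]#[CH:1]`

When the group on C6 of this ring is changed, how high is the barrier to adding the alkyne, and what else at the transition state changes from member to member alongside it?

The answer starts from the methoxy member as drawn: `CO[c:6]1c(=O)o[cH:5][cH:2][cH:8]1.CS[C:9]#[CH:1]>>CO[C@@:6]12C(=O)O[C@@H:5]([CH:2]=[CH:8]1)[C:9](SC)=[CH:1]2`. The ring partner `CO[c:6]1[cH:8][cH:2][cH:5]oc1=O` is a six-membered ring of five carbons and one oxygen, and one of those carbons is a carbonyl carbon bonded to the ring oxygen. The other partner is the alkyne `[CH:1]#[C:9]SC`, whose C9 carries the sulfur and whose C1 carries a hydrogen. Two new bonds form in every member: C6-C1 and C5-C9. C6 is the ring carbon next to the carbonyl carbon, and C5 is the ring carbon next to the ring oxygen. In the drawn product, the carbonyl carbon and the ring oxygen stay as an ester bridge between C6 and C5. In the same step C6-C8 and C2-C5 drop to a single bond, C8-C2 rises to a double bond, and C1-C9 drops to a double bond.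

What differs between the members? Only the group on C6, which means that the group sits directly on an atom taking up a new bond. The other four ring partners are `O=c1o[cH:5][cH:2][cH:8][c:6]1F`, `O=c1o[cH:5][cH:2][cH:8][c:6]1Cl`, `O=c1o[cH:5][cH:2][cH:8][c:6]1C(F)(F)F` and `C[c:6]1[cH:8][cH:2][cH:5]oc1=O`. Grouped by the atom bonded to C6, the methoxy member has oxygen, the fluoro and chloro members have a halogen, and the trifluoromethyl and methyl members have carbon. C5, the other ring atom taking up a bond, carries a hydrogen throughout.

How high are the barriers? For this question, unless something else is named, an energy here is an electronic energy at ωB97M-V/def2-TZVP on geometries from B3LYP-D3(BJ)/def2-SVP in the gas phase, and a barrier is counted from the separated molecules. Set side by side, the barrier in electronic energy above the separated molecules at ωB97M-V/def2-TZVP//B3LYP-D3(BJ)/def2-SVP in the gas phase for the fluoro member, 18.7 kcal/mol, is lower than that for the methoxy member, 20.1 kcal/mol. For the next pair, the barrier in electronic energy above the separated molecules at ωB97M-V/def2-TZVP//B3LYP-D3(BJ)/def2-SVP in the gas phase for the chloro member, 19.4 kcal/mol, and that for the trifluoromethyl member, 19.8 kcal/mol, are about the same. The remaining member stands at a barrier of 20.4 kcal/mol in electronic energy above the separated molecules at ωB97M-V/def2-TZVP//B3LYP-D3(BJ)/def2-SVP in the gas phase for the methyl member. Across the five, the calculation finds a range of 1.7 kcal/mol between the lowest and the highest value of the barrier in electronic energy above the separated molecules at ωB97M-V/def2-TZVP//B3LYP-D3(BJ)/def2-SVP in the gas phase in the series.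

The next questions concern the transition state itself, and for these, by bond order is meant the Wiberg bond order in the IAO basis, by charge the IAO charge, at B3LYP-D3(BJ)/def2-SVP. Where on the path does it stand? The transition state is early in all five members.

How long is the forming bond at the carbon that bears the group? In rising order of the length of C6-C1 at the transition state: the fluoro member, 2.18 Å; the methyl member, 2.22 Å, and the chloro member, 2.23 Å, and the trifluoromethyl member, 2.24 Å, about the same; the methoxy member, 2.28 Å.

What charge does that carbon carry at this point? In rising order of the charge on C6 at the transition state: the trifluoromethyl member, -0.11 e; the chloro member, -0.06 e; the methyl member, -0.02 e; the methoxy member, 0.17 e; the fluoro member, 0.25 e.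

How evenly do the two new bonds change? In rising order of the synchronicity at the transition state: the methoxy member, 0.91; the fluoro member, 0.97, and the chloro member, 0.98, and the methyl member, 0.98, and the trifluoromethyl member, 0.99, about the same. Three members can be stated bond by bond: at the transition state of the chloro member, C5-C9 and C6-C1 are about equally far along, and at the transition state of the trifluoromethyl member, C5-C9 and C6-C1 are about equally far along. Likewise, C6-C1 and C5-C9 are about equally far along at the transition state of the methyl member.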